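`c1ccc(O[C:5]([CH:7]=[C:3]=[O:2])=[O:10])cc1.FC(F)[CH:1]=[O:6]>>FC(F)[C@H:1]1[O:10][C:5](Oc2ccccc2)=[CH:7][C:3](=[O:2])[O:6]1`

`C[C:5](=[O:10])[CH:7]=[C:3]=[O:2].FC(F)[CH:1]=[O:6]>>C[C:5]1=[CH:7][C:3](=[O:2])[O:6][C@H:1](C(F)F)[O:10]1`

The pair shown is made of two reactions of a single class: from left to right as drawn, a [4+2] cycloaddition of an alpha-oxoketene with a carbonyl compound to a 1,3-dioxin-4-one each time.

Both reactions have the same aldehyde on the left-hand side, with a difluoromethyl group on its carbonyl carbon C1 and with O6 as its carbonyl oxygen. Beside it stands in each case an alpha-oxoketene, in which O2 is double-bonded to C3, C3 is double-bonded to C7, and C7 is singly bonded to the carbonyl carbon C5, which bears O10. The right-hand side of each reaction is one molecule with a six-membered ring of four carbon atoms and two oxygen atoms. The ring atoms are, in sequence, C1, O10, C5, C7, C3 and O6, with O2 outside the ring on C3 and the difluoromethyl group on C1. Two bonds form: O10-C1 is a new bond, and C3-O6 is a new bond. O10-C5 drops to a single bond, C7-C3 drops to a single bond, C1-O6 drops to a single bond, and C5-C7 rises to a double bond. The one group that is changed stands on C5: the phenoxy member carries a phenoxy group there, bound through its oxygen atom, and the methyl member carries a methyl group. On both sides of each reaction this group therefore sits directly on an atom whose bonds change: on the left-hand side on the carbonyl carbon, on the right-hand side on the ring carbon between O10 and C7.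

Reactants and products keep their gas-phase structures, and the solvent model is applied to these in a single-point calculation; a difference of 1.0 kcal/mol or less is too close to call; above that, the lower reaction energy is the more negative or less positive one; the level B3LYP-D3(BJ)/def2-SVP and electronic energy are common to the four reaction energies; either member's reaction energy is a difference between the separate, relaxed molecules of the two sides: right-hand side less left-hand side.

In the gas phase the phenoxy member shows a reaction energy of -24.5 kcal/mol, the methyl member one of -36.6 kcal/mol, so that the methyl member lies 12.1 kcal/mol lower.

In a conductor-like polarizable continuum model of toluene the reaction energy of the phenoxy member is -24.4 kcal/mol and that of the methyl member -36.2 kcal/mol; the difference comes to 11.8 kcal/mol, and the lower value belongs to the methyl member.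

The methyl member's reaction energy less the phenoxy member's equals the energy of an exchange on paper, in which the methyl member's reaction runs forwards and the phenoxy member's backwards.

Between the gas phase and the conductor-like model of toluene the shifts in reaction energy are +0.1 kcal/mol for the phenoxy member, +0.4 kcal/mol for the methyl member; the difference reads -12.1 kcal/mol in the gas phase and -11.8 kcal/mol in the conductor-like model of toluene and so changes by 0.3 kcal/mol.

For 824 pairs from 468 reactions of the class, a pair's difference changes by a median of 0.3 kcal/mol, against 0.9 kcal/mol for a reaction energy alone, both as sizes; in eight pairs out of ten the change is 0.6 kcal/mol or less; a lower member can be named in the gas phase in 551 pairs: in the conductor-like model of toluene the same member is lower in 524, the other in none, and the call is too close in 27; that count includes this pair.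

In the case of one more pair from this class, take the difference in the conductor-like model of toluene to be its value in the gas phase: within 0.6 kcal/mol of that value eight times out of ten; the lower member stays the lower in 524 of 551 pairs that can be ranked; the 0.3 kcal/mol of a difference compares with 0.9 kcal/mol for a reaction energy on its own: at least double; the accuracy of the continuum model is not what these counts test.

The rule, applied to this pair, misses by 0.3 kcal/mol, within the 0.6 kcal/mol allowed; and the methyl member keeps the lower reaction energy from the gas phase to the conductor-like model of toluene.

How often such an estimate holds was counted on some computed cases of the class; for further cases it may hold less often.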